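A: Read the groups off the drawing: `S(C)c1ccc(cc1)OCc1nc(Cl)[c:5]([Cl:3])n1C.c1cc[n-:1]c1>>c1c(SC)ccc(OCc2nc(Cl)[c:5](n2C)-[n:1]2cccc2)c1.[Cl-:3]`. C5 carries Cl3. One ring neighbour of C5 is the nitrogen bearing the methyl group, and the other is the carbon bearing the second chlorine. That ring has five atoms, two of them nitrogens. The carbon between those two nitrogens holds a methylene group, linked through oxygen to a benzene ring that bears a methylthio group.

B: And the partner?

A: The pyrrolide is a ring of five atoms, one of them nitrogen. N1 is the atom drawn with the minus sign.

B: What has to change between the two sides?

A: C5-N1 forms and C5-Cl3 breaks. The product holds the pyrrole ring on C5 through N1, and Cl3 leaves as chloride. The second chlorine and the methyl group stay in place in the drawn product. The drawing shows an attack of an anion at an aromatic carbon that bears a halogen.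

B: That leaves open questions. How long are the two bonds at the saddle point? And how do those lengths stand against the two sides of the reaction?

A: In the reactant there is C5-Cl3 measuring 1.70 Å in the path's first minimum. The saddle point shows lengths of 1.86 Å for C5-N1 and 1.81 Å for C5-Cl3 in the transition structure. In the product we find C5-N1 measuring 1.40 Å at the path's end. For the next numbers, GFN2-xTB provided charges and Wiberg bond orders.

B: Then what are the bond orders at the saddle point, and which partner gives electrons?

A: The transition state carries a C5-N1 bond order of 0.47 in the transition structure, beside a C5-Cl3 bond order of 0.86. On the electrons, the pyrrolide has given up charge at the saddle point, and the substrate has taken up charge at the saddle point.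

B: What is the barrier, and where does the step come out?

A: For the energies, the measure is gas-phase free energy (low modes treated after Grimme, 298 K, 1 atm), from the partners' complex, if nothing else is said. The source of both energies and geometries is a neural network potential named OrbMol v2. The computation returns a barrier of 19.4 kcal/mol. Over the whole step it also has a reaction energy of -39.5 kcal/mol, between the minima at either end, where the products remain together as one complex. The path started from one starting conformer. The potential imitates ωB97M-V in def2-TZVPD. One shift fitted to DFT on related steps lowered the energy of the saddle point by three tenths of a kcal/mol.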